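Start with what sits on the reacting atoms as drawn. The ketene partner is `O=[C:1]=[C:6](F)F`: C1 carries the oxygen, and its neighbour C6 carries two fluorines. The alkyne partner is `FC(F)(F)[C:4]#[CH:8]`: C4 carries the trifluoromethyl group, and C8 at the open end carries one hydrogen.

Put the two side by side and there are two ways to join them. Each way ends in a four-membered ring that keeps the carbonyl group and the two fluorines. On the unsubstituted carbon to carbonyl carbon path, C8 bonds to C1 and C4 bonds to C6, as in `O=[C:1]=[C:6](F)F.FC(F)(F)[C:4]#[CH:8]>>O=[C:1]1[C:6](F)(F)[C:4](C(F)(F)F)=[CH:8]1`. Here C1-C8 and C6-C4 are the new bonds, and the trifluoromethyl group ends up on the ring carbon next to C6. On the substituted carbon to carbonyl carbon path the pairing is swapped: C4 bonds to C1 and C8 bonds to C6, as in `O=[C:1]=[C:6](F)F.FC(F)(F)[C:4]#[CH:8]>>O=[C:1]1[C:6](F)(F)[CH:8]=[C:4]1C(F)(F)F`. Here C1-C4 and C6-C8 are the new bonds, and the trifluoromethyl group ends up on the ring carbon next to C1. On both paths C6-C1 drops to a single bond and C4-C8 drops from a triple to a double bond.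

Which pairing would one bet on from the drawing alone? The forecaster reasoned that C1 would be the atom attacked first. It reasoned that the bond to C6 would trail and that the alkyne carbon left out of the bond to C1 would carry positive character. If C8 bonded to C1, that charge should land on C4 next to the trifluoromethyl group. The forecaster judged that this would be about the worst place for it. If C4 bonded to C1, the charge should land on C8, which would be clear of that group. The forecaster expected that the substituted carbon to carbonyl carbon path would have the lower barrier.

The level is ωB97M-V/def2-TZVP//B3LYP-D3(BJ)/def2-SVP in the gas phase and the energies are given in electronic energy, unless something else is named; a barrier is counted from the separated molecules. On the barriers, the blind forecast that the substituted carbon to carbonyl carbon path would have the lower barrier does not hold: the barrier in electronic energy above the separated molecules at ωB97M-V/def2-TZVP//B3LYP-D3(BJ)/def2-SVP in the gas phase on the substituted carbon to carbonyl carbon path, 13.0 kcal/mol, and that on the unsubstituted carbon to carbonyl carbon path, 13.8 kcal/mol, are about the same.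

Now to the geometry of each saddle point. Charges are IAO charges and bond orders are Wiberg bond orders in the IAO basis, at B3LYP-D3(BJ)/def2-SVP. The optimised structure shows 2.83 Å for C6-C8 and 1.98 Å for C1-C4 at the transition state of the substituted carbon to carbonyl carbon path. At the transition state of the substituted carbon to carbonyl carbon path, C1-C4 is further along than C6-C8. Its rival shows 2.76 Å for C6-C4 and 1.96 Å for C1-C8 at the transition state of the unsubstituted carbon to carbonyl carbon path. At the transition state of the unsubstituted carbon to carbonyl carbon path, C6-C4 is less advanced than C1-C8. As for the position of these saddle points along the reaction, the transition state is early in both paths.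

Now the two barriers set side by side: the barrier in electronic energy above the separated molecules at ωB97M-V/def2-TZVP//B3LYP-D3(BJ)/def2-SVP in the gas phase of the unsubstituted carbon to carbonyl carbon path and that of the substituted carbon to carbonyl carbon path lie 0.8 kcal/mol apart, which counts as about the same. The substituted carbon to carbonyl carbon path and the unsubstituted carbon to carbonyl carbon path lie too close to name a winner.

Next come the charges on the reacting atoms. The two paths are about the same in the charge on C6 and the charge on C1, all at the transition state. On the alkyne carbons, the calculation has a charge of -0.07 e on C4 at the transition state of the substituted carbon to carbonyl carbon path and a charge of -0.08 e on C8. Those two atoms on the rival path come to a charge of -0.12 e on C8 at the transition state of the unsubstituted carbon to carbonyl carbon path and a charge of -0.02 e on C4. The forecast that C8 would carry positive character on the substituted carbon to carbonyl carbon path does not hold in these charges.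

The ring products are the next thing to read. The reaction energy in electronic energy between the separate, relaxed molecules of the two sides at ωB97M-V/def2-TZVP//B3LYP-D3(BJ)/def2-SVP in the gas phase on the substituted carbon to carbonyl carbon path, -73.3 kcal/mol, and that on the unsubstituted carbon to carbonyl carbon path, -73.0 kcal/mol, are about the same.

One last look at the two barriers: the barrier in electronic energy above the separated molecules at B3LYP-D3(BJ)/def2-SVP in the gas phase on the substituted carbon to carbonyl carbon path, 7.5 kcal/mol, and that on the unsubstituted carbon to carbonyl carbon path, 8.3 kcal/mol, are about the same.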